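In `COC(=O)[C@H]1[C@H](C(C)=O)[C@@:1]2(C)[N:8]=[N:9][C@@H:3]1[N:5]=[N:7]2>>COC(=O)[C@H]1[C@H](C(C)=O)[C:1](C)=[N:8][N:9]=[CH:3]1.[N:5]#[N:7]`, what becomes of the bonds C1-N7 and N5-C3, which other bonds change, and what barrier does the step carry?

The step drawn here, read from left to right, is a retro-Diels-Alder loss of dinitrogen from the bicyclic adduct of an azine and an alkene.

The bonds C1-N7 and N5-C3 break, and no bond forms between atoms that were unbonded in the reactant. The reactant `COC(=O)[C@@H]1[C@H:3]2[N:5]=[N:7][C@:1](C)([N:8]=[N:9]2)[C@H]1C(C)=O` is a bicycle with two bridgeheads, C1 and C3, joined by three bridges of two atoms each. Each pair of bridges closes a six-membered ring through the bridgeheads. One bridge is N5 and N7, doubly bonded to each other, with N7 on C1 and N5 on C3. The second is N8 and N9, also doubly bonded, with N8 on C1 and N9 on C3. The third is a pair of singly bonded ring carbons: the one on C1 carries an acetyl group, the one on C3 carries a methyl ester group, and each of them has one hydrogen. Bridgehead C1 carries a methyl group, bridgehead C3 a hydrogen. Cutting C1-N7 and N5-C3 releases the N5 and N7 bridge as `[N:5]#[N:7]`, in which N5-N7 is a triple bond. What remains is `COC(=O)[C@@H]1[CH:3]=[N:9][N:8]=[C:1](C)[C@H]1C(C)=O`, a single six-membered ring of C1, N8, N9, C3 and the two carbons. In it C1-N8 rises to a double bond, C3-N9 rises to a double bond, and N8-N9 drops to a single bond.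

On geometries from B3LYP-D3(BJ)/def2-SVP throughout: electronic energies in the gas phase, with barriers from the reactant at its lowest located minimum. At B3LYP-D3(BJ)/def2-SVP this step's barrier is 9.3 kcal/mol, at B3LYP-D3(BJ)/def2-TZVP 8.0 kcal/mol: a move by -1.3 kcal/mol. For that change the class's median is -1.3 kcal/mol over 376 steps computed alike; eight of ten lie between -1.5 kcal/mol and -1.1 kcal/mol; this step lies inside that span. Take the barrier at B3LYP-D3(BJ)/def2-SVP of a next step computed alike and add the median of its class; the barrier at B3LYP-D3(BJ)/def2-TZVP should lie within 0.2 kcal/mol of that: in the class itself that held for eight of ten or more of the steps. Left as it stands, this step's 9.3 kcal/mol at B3LYP-D3(BJ)/def2-SVP lies 1.3 kcal/mol from its barrier at B3LYP-D3(BJ)/def2-TZVP; the class's median added gives a sum of 8.0 kcal/mol, 0.0 kcal/mol away: within the allowance. This step belongs to the 376 steps counted.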